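`C1CC1[N+:2](=[CH2:7])[O-:9].FC(F)(F)[N:3]=[CH2:5]`

Trust the drawing and nothing else to begin with. One partner has a nitrogen, N2, that carries a cyclopropyl ring, the oxygen O9 and the methylene end C7; N2 has the formal positive charge and O9 the formal negative one. The other partner has a nitrogen, N3, that carries the trifluoromethyl group and is double-bonded to the methylene end C5. Written out with its labels, the step is `C1CC1[N+:2](=[CH2:7])[O-:9].FC(F)(F)[N:3]=[CH2:5]>>FC(F)(F)[N:3]1[CH2:7][N:2](C2CC2)[O:9][CH2:5]1`.

The step drawn here, read from left to right, is a 1,3-dipolar cycloaddition of a nitrone to an imine.

Read the right-hand side atom by atom. C7 is joined to N3 and O9 to C5, so two bonds form and a new ring closes, running N3, C7, N2, O9, C5. The ring of the drawn product has five atoms. C7-N2 drops to a single bond, and N3-C5 drops to a single bond. The cyclopropyl ring stays on N2 and the trifluoromethyl group stays on N3. All of this is bookkeeping: it says nothing about distances or energies, and those are the open matters.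

Any number needs its terms stated. What follows is electronic energy at B3LYP-D3(BJ)/def2-SVP in the gas phase wherever nothing else is named, with each barrier counted from the complex of the two partners. The transition state computed for this step is the exo one; the endo one lies lower in energy. By bond order is meant the Wiberg bond order in the IAO basis.

Look at the gaps between C7 and N3 and between O9 and C5: how wide are they at the opening of the stretch in which these bonds change? At 1% of the stretch of the path in which the bonds change the electronic energy at B3LYP-D3(BJ)/def2-SVP in the gas phase is 1.9 kcal/mol above the complex of the two partners, with C7-N3 at 2.89 Å (bond order 0.04), O9-C5 at 2.35 Å (0.13).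

Keep watching C7 and C5, the two methylene ends. Where on that stretch is the transition state? The transition state lies at 56% of the stretch of the path in which the bonds change. And what do C7-N3 and O9-C5 look like at that spot? At 56% of the stretch of the path in which the bonds change the electronic energy at B3LYP-D3(BJ)/def2-SVP in the gas phase is 10.8 kcal/mol above the complex of the two partners, with C7-N3 at 2.25 Å (bond order 0.29), O9-C5 at 1.77 Å (0.56).

How high is the barrier, and does it survive a second level of theory? The calculation gives a barrier of 10.8 kcal/mol in electronic energy above the complex of the two partners at B3LYP-D3(BJ)/def2-SVP in the gas phase. Beside it stands a barrier of 10.5 kcal/mol in electronic energy above the complex of the two partners at ωB97M-V/def2-TZVP//B3LYP-D3(BJ)/def2-SVP in the gas phase.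

How far have the bond changes come at that point? Judged by how far the bond changes have come at the transition state, 43% on average (under 40% early, over 60% late), the transition state is central; the per cent of the stretch says where it lies on the way, which is another measure. The path runs in one stage.

Back to C7-N3 and O9-C5. What lengths and bond orders do these two bonds reach at the close of the stretch? At 100% of the stretch of the path in which the bonds change the electronic energy at B3LYP-D3(BJ)/def2-SVP in the gas phase is 11.7 kcal/mol below the complex of the two partners, with C7-N3 at 1.60 Å (bond order 0.87), O9-C5 at 1.45 Å (0.94). The point at 100% of that stretch is not the path's end: its energy stands 5.5 kcal/mol above the minimum at the product end of the path. The calculation finds a -17.2 kcal/mol reaction energy in electronic energy between the minima at the two ends of the path at B3LYP-D3(BJ)/def2-SVP in the gas phase.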